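Let us start with what the drawing shows. On the left of the board is `CO[c:7]1[cH:3][cH:4]o[cH:2]1`, a five-membered ring with one oxygen in it. C2 and C4 are the two ring carbons bonded to that oxygen. C7 carries the methoxy group and is bonded to C2; C3 carries a hydrogen and is bonded to C4. On the right is `CNC(=O)[CH:6]=[CH2:1]`: C1 is a methylene end, and C6 bears the N-methyl amide group through its carbonyl carbon.

Now the product, `CNC(=O)[C@H:6]1[C@@H:4]2O[C@@H:2]([C:7](OC)=[CH:3]2)[CH2:1]1`. Two new bonds are drawn, C4-C6 forms and C2-C1 forms, so the amide-bearing carbon ends up next to C4, and the methylene carbon next to C2, the neighbour of the methoxy carbon. Inside the old ring, C4-C3 drops to a single bond and C7-C2 drops to a single bond, while C3-C7 rises to a double bond. C6-C1 drops to a single bond as well. The ring oxygen stays bonded to C2 and C4 and becomes a bridge in the bicyclic product.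

At the saddle point the reacting atoms form a ring of six atoms, and the arrangement we located is the endo one, with the amide partner s-cis. The geometries come from B3LYP-D3(BJ)/def2-SVP; every other level on the board is a single point on those structures.

What do we want to know? How high is the barrier, and how does the number differ when we change the level? Let us fix our convention: barriers are counted from the separated molecules; unless something else is named they are given in electronic energy, in the gas phase, at B3LYP-D3(BJ)/def2-SVP.

We take the shifts one by one, keeping the same functional at the start. With the other small basis, going from B3LYP-D3(BJ)/def2-SVP to B3LYP-D3(BJ)/6-31G(d)//B3LYP-D3(BJ)/def2-SVP, in electronic energy in the gas phase, moves the barrier, counted from the separated molecules, by 0.0 kcal/mol, which counts as about the same. With the triple-zeta set, going from B3LYP-D3(BJ)/def2-SVP to B3LYP-D3(BJ)/def2-TZVP//B3LYP-D3(BJ)/def2-SVP, in electronic energy in the gas phase, raises the barrier, counted from the separated molecules, by 4.7 kcal/mol. Next on the board, going from B3LYP-D3(BJ)/def2-SVP to M06-2X/6-311+G(d,p)//B3LYP-D3(BJ)/def2-SVP, in electronic energy in the gas phase, raises the barrier, counted from the separated molecules, by 3.2 kcal/mol. And for the remaining level, going from B3LYP-D3(BJ)/def2-SVP to ωB97X-D/6-311+G(d,p)//B3LYP-D3(BJ)/def2-SVP, in electronic energy in the gas phase, raises the barrier, counted from the separated molecules, by 5.1 kcal/mol.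

Now we write the heights themselves beside the saddle point, in that same order: the barrier in electronic energy above the separated molecules in the gas phase, always with the saddle point and the minima on both sides as optimised at B3LYP-D3(BJ)/def2-SVP, comes to 7.2 kcal/mol at B3LYP-D3(BJ)/def2-SVP, 7.2 kcal/mol at B3LYP-D3(BJ)/6-31G(d), 11.9 kcal/mol at B3LYP-D3(BJ)/def2-TZVP, 10.4 kcal/mol at M06-2X/6-311+G(d,p) and 12.3 kcal/mol at ωB97X-D/6-311+G(d,p).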